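Here is today's reaction, and I want you to read it slowly, atom by atom: `[NH:2]=[CH2:9].C[CH2:1][C:8](C)(C)[NH2:7]>>C[C:8](C)=[NH:7].C[CH2:1][CH2:9][NH2:2]`.

The forecaster thought at once of a single concerted group transfer through a cyclic arrangement. H7 would leave N7 for N2, and C1 would leave C8 for C9. What did it make of the bonds? The forecaster reasoned that a carbon-carbon bond and a nitrogen-hydrogen bond would go and that the same two kinds would come back, and it reasoned that one carbon-nitrogen double bond would be traded for another. Such a balanced exchange should place the transition state in the middle of the path.

How hard would the step be? The forecaster argued that a moving carbon group must be partly bonded to two partners at once, and it judged that poor for a saturated carbon. The shift of H7 between the two nitrogens should help, but that help should fall short of making the step easy. The amino group on C8 was thought to make the cleavage feasible at all, and the two methyl groups should assist by stabilising the new imine carbon. The forecaster pictured C1-C8 stretched and partly broken, and it pictured H7 roughly midway between the two nitrogens. It concluded with a figure for the barrier and one for each of those two bonds, and it judged that the transition state would be central.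

Now the calculation, and we begin with the names. Partner A is `C[CH2:1][C:8](C)(C)[NH2:7]`, which bears C1, H7, N7 and C8, and partner B is `[CH2:9]=[NH:2]`, which bears N2 and C9.

How many stages are there? The path has a single stage. At the transition state the reacting atoms C1, C8, N7, H7, N2 and C9 form a ring of six atoms. The motion across this point appears as a single imaginary frequency of 607i cm-1. Which bond carries that motion? Of the stretching of the four forming and breaking bonds in the imaginary mode, N2-H7 makes up 55%.

Let us walk around the ring, and you can sketch the lengths as I go. Start at the carbon-carbon bond that has to break, where you have C1-C8 at 1.55 Å at the reactant end of the path and then C1-C8 at 2.57 Å at the transition state. The forecast of 2.15 Å for C1-C8 is 0.42 Å shorter than the calculated value.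

Now follow the moving hydrogen. On its old side you see H7-N7 at 1.03 Å at the reactant end of the path and then H7-N7 at 1.12 Å at the transition state. On its new side stands N2-H7 at 1.50 Å. The forecast of 1.30 Å for N2-H7 is 0.20 Å shorter than the calculated value.

And the bond between C9 and C1? Here the geometry has C9-C1 at 2.29 Å and then C9-C1 at 1.54 Å at the product end of the path.

Lengths of different bonds are hard to compare by eye, so you want a common measure. How far has each bond come? The charges are IAO charges and the bond orders are of Wiberg's kind, in the IAO basis. On the carbon side, C1-C8 stands at 69% of its change in bond order at the transition state, and C9-C1 stands at 38% of its change in bond order. On the hydrogen side, H7-N7 stands at 30% of its change in bond order, and N2-H7 stands at 27% of its change in bond order. At the transition state, C1-C8 is further along than N2-H7. The four forming and breaking bonds have made 41% of their change in bond order on average at the transition state. The blind forecast that the transition state would be central holds: this is a central transition state.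

What happens to the charge while the bonds reorganise? Take the migrating carbon, where you find a charge of -0.24 e on C1 at the reactant end of the path and then a charge of -0.43 e on C1 at the transition state. Between the molecules, partner A has given up 0.13 e of charge at the transition state, and partner B has taken up 0.13 e of charge at the transition state.

That brings us to the energies of the step. The level is B3LYP-D3(BJ)/def2-SVP in the gas phase and the energies are given in electronic energy, unless something else is named; a barrier is counted from the separated molecules. Where do the frontier orbitals stand? The gap from the HOMO of partner B to the LUMO of partner A, 8.5 eV, is larger than the gap from the HOMO of partner A to the LUMO of partner B, 5.9 eV.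

Now for the price of the step. The bill opens with 80.3 kcal/mol of electronic energy to distort partner A into its transition-state shape at B3LYP-D3(BJ)/def2-SVP in the gas phase. Partner B asks for 6.0 kcal/mol of electronic energy to distort partner B into its transition-state shape at B3LYP-D3(BJ)/def2-SVP in the gas phase. On the other side of the ledger stands an electronic interaction energy of -26.0 kcal/mol between the two distorted partners at the transition state at B3LYP-D3(BJ)/def2-SVP in the gas phase.

How high is the pass, then? The calculation arrives at a 60.4 kcal/mol barrier in electronic energy above the separated molecules at B3LYP-D3(BJ)/def2-SVP in the gas phase. The blind forecast of 55.0 kcal/mol for the barrier in electronic energy above the separated molecules at B3LYP-D3(BJ)/def2-SVP in the gas phase lies 5.4 kcal/mol under the calculated value. With the geometries unchanged, a better level, ωB97M-V/def2-TZVP, gives this step a barrier of 73.5 kcal/mol.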